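What do these two molecules carry at their reacting atoms, and which bonds change between them?

Let us begin with the step as drawn: `C[C:8]#[N+:7][CH2-:5].COC(OC)[C:3](C)=[CH2:1]>>COC(OC)[C@@:3]1(C)[CH2:5][N:7]=[C:8](C)[CH2:1]1`. The step drawn here, read from left to right, is a 1,3-dipolar cycloaddition of a nitrile ylide to an alkene.

The reacting part of the ylide runs C8, N7, C5. C8 bears a methyl group and is joined to N7 by a triple bond. N7 carries the formal positive charge, and C5, a methylene carbon bonded to N7, carries the formal negative charge. The alkene has a terminal methylene carbon, C1, double-bonded to C3. C3 bears a methyl group and a dimethoxymethyl group, whose central carbon holds two methoxy groups.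

Two bonds form: C8-C1 joins the methyl-bearing carbon of the ylide to the methylene end of the alkene, and C5-C3 joins the methylene carbon of the ylide to the substituted end of the alkene. C1-C3 drops to a single bond, and the triple bond between N7 and C8 becomes a double bond. The product is a neutral five-membered ring of C1, C3, C5, N7 and C8.

A barrier is counted from the separated molecules; one level serves throughout, B3LYP-D3(BJ)/def2-SVP, and the energies are electronic; no structure was relaxed in a solvent model: each such model acts on the gas-phase geometries as they are. In the gas phase this step's barrier is 3.4 kcal/mol; in a conductor-like polarizable continuum model of toluene it is 4.3 kcal/mol, a shift of +0.9 kcal/mol with the change of medium. Among the steps counted for the class, 166 in all, the shift of the barrier has +1.0 kcal/mol as its median and +0.5 kcal/mol to +1.5 kcal/mol as the span of eight in ten; this step, itself counted, lies within that span. When a further step of the class is taken up, the barrier in the gas phase plus 1.0 kcal/mol serves as the estimate of the one in the conductor-like model of toluene; the margin on that is 0.5 kcal/mol, the farthest that the span runs from its median; that margin is on the change of medium alone. For the step at hand, 3.4 kcal/mol plus 1.0 kcal/mol gives 4.4 kcal/mol; the calculation in the conductor-like model of toluene gives 4.3 kcal/mol, a distance of 0.1 kcal/mol, inside the margin; had nothing been added, 0.9 kcal/mol would lie between the two.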